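Student: How high is the barrier when the carbamoyl group of `CC(=O)C[C@@H](C)C(N)=O` shifts onto the ketone oxygen and a cyclopropane closes, and what does the saddle point look like?

Tutor: Let me begin with somebody who saw only the drawn structures. The forecaster pictured one rearrangement without any intermediate and without ionisation. It reasoned that the amide carbon would be drawn toward the ketone oxygen. It thought that the carbon giving up the amide group should become carbanion-like without much to stabilise it. The forecaster expected the product to lie above the reactant, and it inferred that the transition state should therefore sit on the product side. The forecaster argued that a small ring would have to be built while two sigma bonds are rearranged in an awkward arrangement, so it expected a barrier above what pericyclic reactions would usually ask. For the geometry it guessed that the new ring bond would be of intermediate length. It also guessed that the bond to the departing amide carbon would be stretched beyond a single bond but not severed.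

Now read the structures yourself, with labels: `C[C:5](C[C@@H:7](C)[C:6](N)=O)=[O:8]>>C[C@@:5]1([O:8][C:6](N)=O)C[C@H:7]1C`. In the reactant C7 carries a methyl group and the amide carbon C6, and a methylene group joins C7 to the ketone carbon C5, which is doubly bonded to O8. In the product `C[C@@H:7]1C[C@@:5]1(C)[O:8][C:6](N)=O` the three-membered ring is made of C5, the methylene carbon and C7, and O8 links C5 to C6. So C7-C5 forms, C6-O8 forms and C7-C6 breaks, while C5-O8 drops to a single bond. The four reacting atoms C5, O8, C6 and C7 make up a ring of four at the saddle point.

What does that ring look like there? The calculation gives lengths of 1.86 Å for C7-C5 and 1.76 Å for C6-O8 and 2.05 Å for C7-C6 at the transition state. To judge how much of each bond is present we need a convention: the bond orders are of Wiberg's kind, in the IAO basis and the charges are IAO charges, at B3LYP-D3(BJ)/def2-SVP on the data set's geometries. With that, the calculation gives a bond order of 0.42 for C7-C5 at the transition state and a bond order of 0.44 for C6-O8. For the bond to the amide carbon it gives a bond order of 0.39 for C7-C6, and for the former carbonyl a bond order of 1.13 for C5-O8. On the two forming bonds: C7-C5 and C6-O8 are about equally far along at the transition state. As shares of the change between the two sides: C7-C5 stands at 44% of its change in bond order at the transition state, and C7-C6 stands at 59% of its change in bond order. For the whole set: on average the three forming and breaking bonds stand at 48% of their change in bond order. The calculation also gives a synchronicity of 0.90 at the transition state. The charges speak to the carbanion question: the calculation puts a charge of -0.20 e on C7 at the transition state and a charge of 0.53 e on C6.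

Next comes the energy, and for that a word on conventions: barriers are counted from the reactant as the data set optimised it on its own; unless something else is named they are given in electronic energy, in the gas phase, at B3LYP-D3/TZVP. Bond orders and charges are ours, at B3LYP-D3(BJ)/def2-SVP on the geometries of the RGD1 data set; the energies are that set's own, at B3LYP-D3/TZVP; the set assigned the saddle point to this reaction with a trained classifier, and it reports no path followed from it at a DFT level. For the forward direction the calculation gives a 91.9 kcal/mol barrier in electronic energy at B3LYP-D3/TZVP in the gas phase (above the reactant as the data set optimised it on its own). Between the two sides it gives a 20.8 kcal/mol reaction energy in electronic energy at B3LYP-D3/TZVP in the gas phase (between the molecules of the two sides, each as the data set optimised it on its own). For the way back it gives a reverse barrier in electronic energy at B3LYP-D3/TZVP in the gas phase (above the product as the data set optimised it on its own) that comes to 71.1 kcal/mol.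

Now the verdicts, item by item. On the barrier: the blind forecast of 55.0 kcal/mol for the barrier in electronic energy at B3LYP-D3/TZVP in the gas phase (above the reactant as the data set optimised it on its own) came out 36.9 kcal/mol too low. On the position of the saddle point: the blind forecast that the transition state would be late does not hold: the saddle point is central. On the new ring bond: the blind forecast of 2.05 Å for C7-C5 at the transition state came out 0.19 Å too long. On the bond to the amide carbon: the forecast of 2.15 Å for C7-C6 came out 0.10 Å too long, which counts as a hit.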